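`[CH:2]#[N+:6][NH-:4].CC[C:7]#[C:3]C(=O)OC>>CC[c:7]1[cH:2][n:6][nH:4][c:3]1C(=O)OC` sets a three-atom chain, drawn with a carbon-nitrogen triple bond and an anionic terminal nitrogen, against an alkyne that carries an ethyl group and a methyl ester group. Two bonds form, C2-C7 and N4-C3, and a five-membered ring closes. On the names, partner A is `[CH:2]#[N+:6][NH-:4]`, which bears C2, N4 and N6, and partner B is `CC[C:7]#[C:3]C(=O)OC`, which bears C3 and C7. In the calculation, the reactant end of the path is one complex in which the two partners lie side by side.

The Wiberg bond orders (IAO basis, at B3LYP-D3(BJ)/def2-SVP) of the bonds that change, each at the reactant end of the path, at the transition state and at the product end: C2-C7 0.00, 0.27, 1.36; N4-C3 0.00, 0.17, 1.22; N6-N4 1.64, 1.52, 1.27; C2-N6 2.16, 2.14, 1.50; C7-C3 2.72, 2.50, 1.41. The synchronicity at the transition state is 0.82: it is counted only over the bonds that form or break (C2-C7 and N4-C3), not over those that only change their order, and 1 would mean that all of them have gone through the same share of their change in bond order. At the saddle point the chain of C2, N6 and N4 and the alkyne carbons C7 and C3 lie in a ring of five reacting atoms, and to reach its shape at the transition state partner A needs 10.1 kcal/mol of electronic energy and partner B 6.7 kcal/mol at B3LYP-D3(BJ)/def2-SVP in the gas phase: the larger part of the distortion is partner A's. Set beside that cost, the calculation finds an electronic interaction energy of -12.8 kcal/mol between the two distorted partners at the transition state at B3LYP-D3(BJ)/def2-SVP in the gas phase.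

In e, and once more in the order reactant end of the path, transition state, product end, the labelled atoms bear these IAO charges, at B3LYP-D3(BJ)/def2-SVP: C2 -0.29, -0.14, -0.08; N6 0.18, 0.12, -0.21; N4 -0.38, -0.33, -0.09; C7 0.05, -0.02, -0.03; C3 -0.13, -0.11, -0.02. C2 is the terminal carbon of the chain, which bears one hydrogen and sits next to N6; the largest shift toward positive charge among the labelled atoms on the way to the transition state is C2's: 0.15 e. For the whole chain to which N4, the nitrogen with the hydrogen and the formal negative charge, belongs, partner A as a whole bears a net charge of +0.11 e at the transition state: it has given up that much negative charge to the other partner. The Wiberg orders of an atom's own changing bonds, summed at the reactant end of the path, then at the transition state, then at the product end: C2 (C2-C7 and C2-N6): 2.16, 2.41, 2.86, with a value at the transition state that is neither its lowest nor its highest by as much as 0.10. For the approach of the chain to the triple bond C7-C3, the computed path shows a barrier of 7.2 kcal/mol in electronic energy above the separated molecules at ωB97M-V/def2-TZVP//B3LYP-D3(BJ)/def2-SVP in the gas phase.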